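In `Fc1cccc(C[C:9]#[CH:3])c1` the terminal alkyne carbon C3 bears a hydrogen atom, and the inner alkyne carbon C9 bears a methylene group linked to a phenyl ring with fluorine in the meta position. In `c1ccc(CC[C:9]#[CH:3])cc1`, the benzyl member, C9 bears a chain of two methylene groups ending in an unsubstituted phenyl ring. The partner in both reactions is `[CH:4]#[N+:5][NH-:7]`, and for the 3-fluorophenyl member the reaction as drawn is `[CH:4]#[N+:5][NH-:7].Fc1cccc(C[C:9]#[CH:3])c1>>Fc1cccc(C[c:9]2[nH:7][n:5][cH:4][cH:3]2)c1`. Two bonds form, C4-C3 and N7-C9. The product carries a five-membered ring with two neighbouring nitrogen atoms. The variation thus stands on C9, an atom that gains a bond, and the fluorine lies out on the ring, beyond the methylene group. C3 and C4 carry the same atoms in both reactions. Three questions are open. How does the barrier respond to this change at C9? How do the two new bonds stand at each transition state? Where does each step end?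

For the energies, unless something else is named, an energy here is an electronic energy at ωB97M-V/def2-TZVP on geometries from B3LYP-D3(BJ)/def2-SVP in the gas phase and a barrier is counted from the complex of the two partners. For the barrier, going from the benzyl member to the 3-fluorophenyl member lowers the barrier in electronic energy above the complex of the two partners at ωB97M-V/def2-TZVP//B3LYP-D3(BJ)/def2-SVP in the gas phase by 1.2 kcal/mol, from 13.4 kcal/mol to 12.2 kcal/mol.

Charges are IAO charges and bond orders are Wiberg bond orders in the IAO basis, at B3LYP-D3(BJ)/def2-SVP. The bond to ask about now is N7-C9, which reaches the substituted carbon, with C4-C3 as its counterpart at the unsubstituted end. In the calculation, at the transition state of the benzyl member, C4-C3 and N7-C9 are about equally far along, and C4-C3 and N7-C9 are about equally far along at the transition state of the 3-fluorophenyl member. As for the position on the path, the transition state is early in both members. Set side by side, the two members are about the same in the mean share of their change in bond order that the two forming bonds have made, the charge on C4, the charge on N7, the charge on C3, the charge on C9 and the synchronicity, all at the transition state.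

Turning to the product end of the path, the reaction energy in electronic energy between the minima at the two ends of the path at ωB97M-V/def2-TZVP//B3LYP-D3(BJ)/def2-SVP in the gas phase for the 3-fluorophenyl member, -107.5 kcal/mol, is lower than that for the benzyl member, -106.3 kcal/mol. The calculation that supplied the geometries comes to a barrier of 11.3 kcal/mol in electronic energy above the complex of the two partners at B3LYP-D3(BJ)/def2-SVP in the gas phase for the benzyl member and a barrier of 10.5 kcal/mol in electronic energy above the complex of the two partners at B3LYP-D3(BJ)/def2-SVP in the gas phase for the 3-fluorophenyl member.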